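Question: trace the step `Clc1cc[n:3]cc1.C[CH:1](C)[Cl:2]>>C[CH:1](C)[n+:3]1ccc(Cl)cc1.[Cl-:2]` along its path from the reactant end to the product end and say how its bonds change.

At the reactant end, every bond stands as drawn on the left of the arrow. One partner, `Clc1cc[n:3]cc1`, is a six-membered ring of five carbons and one nitrogen, and one ring carbon carries a chlorine. That ring nitrogen is N3, and it has no formal charge. The other partner, `C[CH:1](C)[Cl:2]`, has a central carbon, C1, bonded to two methyl groups, one hydrogen and the chlorine Cl2. On the right of the arrow, N3 is bonded to C1 and carries a formal positive charge, while Cl2 stands apart as a chloride ion with a negative charge. The chlorine on the ring stays in place on both sides of the arrow, and so do the two methyl groups on C1. Two bonds change: N3-C1 forms and C1-Cl2 breaks. As drawn, from left to right, this step is a Menshutkin-type alkylation of an azine at nitrogen by an alkyl halide. The answer has to settle where the transition state lies and how the two bond changes are ordered.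

What follows is electronic energy at B3LYP-D3(BJ)/ma-def2-SVP (with p functions on hydrogen) in a conductor-like polarizable continuum model of acetonitrile wherever nothing else is named, with each barrier counted from the complex of the two partners; the geometries were optimised in that medium too. The bond orders are of Wiberg's kind, in the IAO basis. The atoms to watch along the path are N3, C1 and Cl2. How long are N3-C1 and C1-Cl2 on the climb? 24% into the stretch of the path in which the bonds change, the electronic energy at B3LYP-D3(BJ)/ma-def2-SVP (with p functions on hydrogen) in a conductor-like polarizable continuum model of acetonitrile stands at 13.8 kcal/mol above the complex of the two partners; N3-C1 is 2.54 Å long (bond order 0.09), C1-Cl2 is 2.29 Å long (0.58).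

Where does the transition state lie? The transition state comes at 41% of the stretch of the path in which the bonds change. Judged by how far the bond changes have come, the transition state is central. How high is that saddle point? The calculation gives a barrier of 16.1 kcal/mol in electronic energy above the complex of the two partners at B3LYP-D3(BJ)/ma-def2-SVP (with p functions on hydrogen) in a conductor-like polarizable continuum model of acetonitrile. Beside that stands a barrier of 23.7 kcal/mol in electronic energy above the complex of the two partners at ωB97M-V/def2-TZVP//B3LYP-D3(BJ)/ma-def2-SVP (with p functions on hydrogen) in a conductor-like polarizable continuum model of acetonitrile.

Which of the two bonds has come further at that point? C1-Cl2 is further along than N3-C1 at the transition state. Do the two bonds change together or one after the other? Along the path N3-C1 lags behind C1-Cl2. At which places on the path does each bond reach the midpoint of its change? C1-Cl2 reaches half of its change at 34% of the stretch of the path in which the bonds change, and N3-C1 reaches half of its change at 63% of that stretch. The path has a single stage.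

On the descent, the bonds to read are again N3-C1 and C1-Cl2. 76% into the stretch of the path in which the bonds change, the electronic energy at B3LYP-D3(BJ)/ma-def2-SVP (with p functions on hydrogen) in a conductor-like polarizable continuum model of acetonitrile stands at 6.6 kcal/mol above the complex of the two partners; N3-C1 is 1.95 Å long (bond order 0.60), C1-Cl2 is 2.89 Å long (0.06). The point at 76% of that stretch is not the path's end: its energy stands 28.2 kcal/mol above the minimum at the product end of the path. The path as a whole has a reaction energy in electronic energy between the minima at the two ends of the path at B3LYP-D3(BJ)/ma-def2-SVP (with p functions on hydrogen) in a conductor-like polarizable continuum model of acetonitrile that comes to -21.6 kcal/mol. With the geometries unchanged, a better level, ωB97M-V/def2-TZVP, gives this step a reaction energy of -14.1 kcal/mol.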